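We start with what sits around the reacting atoms in `CN(C)C(=O)[CH2:9][CH2:8][S@@:4](C)=[O:1]>>CN(C)C(=O)[CH:9]=[CH2:8].C[S:4][OH:1]`. C9 carries the dimethylamide carbonyl and the hydrogen H9. C8, its neighbour, is a methylene group bonded to S4, and S4 bears a methyl group and the oxygen O1. Reading across the arrow, H9-O1 forms while H9-C9 and C8-S4 break, and C9-C8 rises to a double bond. The right side holds two separate molecules, `C=CC(=O)N(C)C` and `CSO`.

As drawn, from left to right, this step is a sulfoxide syn elimination.

What should we look for in the climb? The forecaster reasoned that the carbonyl on C9 would make H9 more acidic and would stabilise the partial negative charge building on C9. It expected the barrier to lie under that of a sulfoxide with no such carbonyl. The forecaster reasoned that the sulfur-oxygen bond would weaken from a polar double bond to a single bond. It expected the sulfur-bearing product to be a weak, high-energy species. The forecaster judged that conjugation of the new double bond with the amide would give back only part of that cost, and it expected the right side to end above the left in electronic energy.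

Let us put numbers on the board. We fix the convention at the outset: unless something else is named, an energy here is an electronic energy at ωB97M-V/def2-TZVP on geometries from B3LYP-D3(BJ)/def2-SVP in the gas phase, and a barrier is counted from the reactant at its lowest located minimum. For this saddle point the calculation gives a barrier of 28.3 kcal/mol in electronic energy above the reactant at its lowest located minimum at ωB97M-V/def2-TZVP//B3LYP-D3(BJ)/def2-SVP in the gas phase. The blind forecast of 24.0 kcal/mol for the barrier in electronic energy above the reactant at its lowest located minimum at ωB97M-V/def2-TZVP//B3LYP-D3(BJ)/def2-SVP in the gas phase lies 4.3 kcal/mol under the calculated value.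

Now we keep the saddle point in place and change only the kind of energy we quote for it. We begin from that bare number and bring in zero-point energy, which brings us to a barrier of 24.4 kcal/mol in electronic energy with zero-point energy above the reactant at its lowest located minimum at ωB97M-V/def2-TZVP//B3LYP-D3(BJ)/def2-SVP in the gas phase. Enthalpy comes next, and we write down a barrier of 24.4 kcal/mol in enthalpy above the reactant at its lowest located minimum at ωB97M-V/def2-TZVP//B3LYP-D3(BJ)/def2-SVP in the gas phase. Then we reach free energy, with a barrier of 24.1 kcal/mol in free energy (harmonic, 1 atm) above the reactant at its lowest located minimum at ωB97M-V/def2-TZVP//B3LYP-D3(BJ)/def2-SVP in the gas phase. Going from electronic energy to free energy (harmonic, 1 atm) at B3LYP-D3(BJ)/def2-SVP in the gas phase lowers the barrier, counted from the reactant at its lowest located minimum, by 4.2 kcal/mol. Treating the low modes after Grimme, we arrive at a barrier of 24.2 kcal/mol in free energy (low modes after Grimme, 1 atm) above the reactant at its lowest located minimum at ωB97M-V/def2-TZVP//B3LYP-D3(BJ)/def2-SVP in the gas phase.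

One choice remains on our list. The standard state of a free energy names the reference concentration of a dissolved species, or the reference pressure of a gas, at which each species is counted. On the new standard state, the harmonic treatment stands at a barrier of 24.1 kcal/mol in free energy (harmonic, 1 M) above the reactant at its lowest located minimum at ωB97M-V/def2-TZVP//B3LYP-D3(BJ)/def2-SVP in the gas phase. With the low modes after Grimme on that same standard state, we have a barrier of 24.2 kcal/mol in free energy (low modes after Grimme, 1 M) above the reactant at its lowest located minimum at ωB97M-V/def2-TZVP//B3LYP-D3(BJ)/def2-SVP in the gas phase.

Now for where the step leads. The calculation finds a reaction energy of 4.5 kcal/mol in electronic energy between the minima at the two ends of the path at B3LYP-D3(BJ)/def2-SVP in the gas phase. We note a reaction energy of 14.4 kcal/mol in electronic energy between the minima at the two ends of the path at ωB97M-V/def2-TZVP//B3LYP-D3(BJ)/def2-SVP in the gas phase. We also write down a reaction energy of 22.4 kcal/mol in electronic energy between the separate, relaxed molecules of the two sides at ωB97M-V/def2-TZVP//B3LYP-D3(BJ)/def2-SVP in the gas phase. The blind forecast of 6.0 kcal/mol for the reaction energy in electronic energy between the separate, relaxed molecules of the two sides at ωB97M-V/def2-TZVP//B3LYP-D3(BJ)/def2-SVP in the gas phase lies 16.4 kcal/mol under the calculated value.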